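Step to keep straight: `Cl[C:6]1=[CH:4]C[CH:8]=[CH:2]1.C/[N:7]=[CH:3]/C1OCCO1>>C[N:7]1[C@@H:8]2C[C@@H:4]([C:6](Cl)=[CH:2]2)[C@H:3]1C1OCCO1`. On the five-membered ring, C6 bears the chlorine, and C4, C2 and C8 each bear one hydrogen. C4 and C8 both touch the ring methylene. On the other molecule, N7 bears a methyl group and C3 bears a five-membered ring with two oxygens, attached at the carbon between them. As drawn, from left to right, this step is a hetero-Diels-Alder reaction of a diene with a heterodienophile. C4-C3 forms and C8-N7 forms, so two bonds form. C6-C2 rises to a double bond. C4-C6 drops to a single bond, C2-C8 drops to a single bond and C3-N7 drops to a single bond. The transition state is endo, and its reacting atoms form a ring of six.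

From the structures one would expect a neutral imine to be a poor partner for a diene. The forecaster reasoned that the nitrogen lone pair and the methyl group would make the carbon-nitrogen double bond reluctant to accept electrons. It reasoned that the acetal next to C3 would withdraw only weakly. The forecaster thought that a preorganized cyclopentadiene should lower the barrier, but it reasoned that a neutral imine would still keep the barrier raised. For the overall energy, the forecaster reasoned that the step would trade two pi bonds for two sigma bonds. It expected a gain in energy, but it thought that the bridged product and the weaker carbon-nitrogen sigma bond would keep the gain moderate.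

For the energies below, here the level is ωB97M-V/def2-TZVP//B3LYP-D3(BJ)/def2-SVP in the gas phase, energies are told in electronic energy and a barrier is measured from the separated molecules, save where something else is named. The calculation gives a barrier of 23.8 kcal/mol at ωB97M-V/def2-TZVP//B3LYP-D3(BJ)/def2-SVP in the gas phase, in electronic energy, above the separated molecules. Concerning the barrier, the blind forecast of 25.0 kcal/mol for the barrier in electronic energy above the separated molecules at ωB97M-V/def2-TZVP//B3LYP-D3(BJ)/def2-SVP in the gas phase was 1.2 kcal/mol too high, which counts as a hit.

The count can also begin at the complex of the two partners. From that zero the climb comes out as a barrier of 27.0 kcal/mol at ωB97M-V/def2-TZVP//B3LYP-D3(BJ)/def2-SVP in the gas phase, in electronic energy, above the complex of the two partners. As for the gap between the two zeros, counted from the complex of the two partners the barrier in electronic energy at B3LYP-D3(BJ)/def2-SVP in the gas phase is 6.3 kcal/mol higher than counted from the separated molecules. The depth of the complex is no sharp number here: in a double-zeta basis close partners borrow each other's basis functions, and that lowers both the complex and the transition state by a few kcal/mol against the separated molecules.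

Now the method changes while the structures stay put. On the geometries optimised at B3LYP-D3(BJ)/def2-SVP, the saddle point's and those of the minima on both sides, the barrier in electronic energy above the separated molecules in the gas phase comes to 17.1 kcal/mol at B3LYP-D3(BJ)/def2-SVP, 23.9 kcal/mol at B3LYP-D3(BJ)/def2-TZVP, 18.7 kcal/mol at M06-2X/6-31G(d), 24.4 kcal/mol at ωB97X-D/6-311+G(d,p) and 23.8 kcal/mol at ωB97M-V/def2-TZVP. One shift to note: going from B3LYP-D3(BJ)/def2-SVP to B3LYP-D3(BJ)/def2-TZVP//B3LYP-D3(BJ)/def2-SVP, in electronic energy in the gas phase, raises the barrier, counted from the separated molecules, by 6.8 kcal/mol. A second one: going from B3LYP-D3(BJ)/def2-SVP to M06-2X/6-31G(d)//B3LYP-D3(BJ)/def2-SVP, in electronic energy in the gas phase, raises the barrier, counted from the separated molecules, by 1.6 kcal/mol. And a third: going from B3LYP-D3(BJ)/def2-SVP to ωB97X-D/6-311+G(d,p)//B3LYP-D3(BJ)/def2-SVP, in electronic energy in the gas phase, raises the barrier, counted from the separated molecules, by 7.3 kcal/mol.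

Last comes where the step leads. The path ends on a -16.3 kcal/mol reaction energy at ωB97M-V/def2-TZVP//B3LYP-D3(BJ)/def2-SVP in the gas phase, in electronic energy, between the minima at the two ends of the path. The geometry's own method gives a -14.0 kcal/mol reaction energy at B3LYP-D3(BJ)/def2-SVP in the gas phase, in electronic energy, between the minima at the two ends of the path. The free molecules give a -19.5 kcal/mol reaction energy at ωB97M-V/def2-TZVP//B3LYP-D3(BJ)/def2-SVP in the gas phase, in electronic energy, between the separate, relaxed molecules of the two sides. The blind forecast of -15.0 kcal/mol for the reaction energy in electronic energy between the separate, relaxed molecules of the two sides at ωB97M-V/def2-TZVP//B3LYP-D3(BJ)/def2-SVP in the gas phase was 4.5 kcal/mol too high.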